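What could the forecaster see? It had the structures, the bonds that change, the level and the medium, and it had no number of the calculation. The step as drawn is `Clc1ccc([N:7]=[N+:8]=[N-:4])cc1.C[C:1](C(=O)C(F)(F)F)=[CH2:2]>>C[C@@:1]1(C(=O)C(F)(F)F)[N:4]=[N:8][N:7](c2ccc(Cl)cc2)[CH2:2]1`. As drawn, from left to right, this step is a 1,3-dipolar cycloaddition of an azide to an alkene. Partner A is `[N-:4]=[N+:8]=[N:7]c1ccc(Cl)cc1`, which bears N4, N7 and N8, and partner B is `[CH2:2]=[C:1](C)C(=O)C(F)(F)F`, which bears C1 and C2. Two bonds form, N7-C2 and N4-C1, and the product holds a ring of five atoms: C1, N4, N8, N7 and C2. C1 carries a methyl group and the trifluoroacetyl group, C2 is a methylene end, and N7 carries the chlorophenyl ring.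

The forecaster reasoned that conjugation with the trifluoromethyl ketone would leave the alkene strongly electron poor. It reasoned that the filled orbital of the azide would meet the empty orbital of the alkene. That empty orbital should lie mostly on C2, and the filled orbital should lie mostly on N7. The forecaster expected N7-C2 to be the shorter forming bond at the transition state. The two groups on C1 should delay N4-C1 further. Both bonds should still be long there, and the forecaster concluded that the transition state would be early. The forecaster thought the aryl azide sluggish and expected the electron-poor alkene to help with the barrier.

What has to be known at the outset is how long the two forming bonds are at the transition state. The optimised structure has N7-C2 at 2.02 Å at the transition state. The forecast of 2.12 Å for N7-C2 came out 0.10 Å too long, which counts as a hit. The other new bond comes next, with N4-C1 at 2.27 Å. The forecast of 2.40 Å for N4-C1 came out 0.13 Å too long, which counts as a hit. Set side by side, N7-C2 at the transition state, 2.02 Å, is shorter than N4-C1, 2.27 Å. For scale, the finished ring has N7-C2 at 1.46 Å at the product end of the path and N4-C1 at 1.51 Å.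

Lengths are one measure, and a second is wanted beside them. By bond order is meant the Wiberg bond order in the IAO basis, by charge the IAO charge, at B3LYP-D3(BJ)/def2-SVP. The saddle point carries a bond order of 0.41 for N7-C2 at the transition state and a bond order of 0.28 for N4-C1. Inside the two partners, the bonds stand at a bond order of 1.38 for N7-N8, a bond order of 1.44 for C2-C1 and a bond order of 2.14 for N4-N8. How far has each new bond come? N7-C2 stands at 42% of its change in bond order, and N4-C1 stands at 30% of its change in bond order. The two forming bonds have made 36% of their change in bond order on average. The blind forecast that the transition state would be early holds: this is an early transition state. Does anything stand between the two ends of the path? The path has a single stage.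

That leaves the question of cost. Here the level is PBE0-D3(BJ)/def2-TZVP//B3LYP-D3(BJ)/def2-SVP in the gas phase, energies are told in electronic energy with zero-point energy and a barrier is measured from the separated molecules, save where something else is named. What does it take to bring each molecule into shape? Partner A asks for 19.4 kcal/mol of electronic energy to distort partner A into its transition-state shape at B3LYP-D3(BJ)/def2-SVP in the gas phase. Partner B asks for 8.5 kcal/mol of electronic energy to distort partner B into its transition-state shape at B3LYP-D3(BJ)/def2-SVP in the gas phase. Against these stands an electronic interaction energy of -16.9 kcal/mol between the two distorted partners at the transition state at B3LYP-D3(BJ)/def2-SVP in the gas phase. What does the whole step yield, from one relaxed side to the other? The calculation arrives at a -22.3 kcal/mol reaction energy at PBE0-D3(BJ)/def2-TZVP//B3LYP-D3(BJ)/def2-SVP in the gas phase, in electronic energy with zero-point energy, between the separate, relaxed molecules of the two sides.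

How high, then, is the pass? One answer is a barrier of 11.1 kcal/mol at B3LYP-D3(BJ)/def2-SVP in the gas phase, in electronic energy, above the separated molecules. The answer to judge by is a barrier of 15.7 kcal/mol at PBE0-D3(BJ)/def2-TZVP//B3LYP-D3(BJ)/def2-SVP in the gas phase, in electronic energy with zero-point energy, above the separated molecules. The blind forecast of 16.0 kcal/mol for the barrier in electronic energy with zero-point energy above the separated molecules at PBE0-D3(BJ)/def2-TZVP//B3LYP-D3(BJ)/def2-SVP in the gas phase came out 0.3 kcal/mol too high, which counts as a hit.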